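Bonds first: in `COc1cccc([S@@:3](=O)[O:4][CH2:2][CH:9]=[CH2:5])c1>>COc1cccc([S@:3](=O)([CH2:5][CH:9]=[CH2:2])=[O:4])c1`, C5-S3 forms and C2-O4 breaks. The three-carbon chain stays whole and moves from O4 over to S3, now attached through its other end. In the same step C5-C9 drops to a single bond, C9-C2 rises to a double bond, and O4-S3 rises to a double bond. At the transition state the reacting atoms form a ring of five atoms.

Now the change. The reactant of the 3-methoxyphenyl member is `[CH2:5]=[CH:9][CH2:2][O:4][S@:3](=O)c1cccc(OC)c1`. The reactant of the methyl member is `[CH2:5]=[CH:9][CH2:2][O:4][S@:3](C)=O`. The chain and both oxygens are drawn alike in the two, and the one difference is the group on S3. That group sits directly on an atom that gains a bond, C5-S3, and one atom away from the breaking C2-O4.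

This leaves a chemist planning the swap with a few plain questions. How high is the barrier with each group? At the transition state, how far has C5-S3 come in each member, set against C2-O4? Does the group on S3 move the transition state along the path? Does it touch the charges on the reacting atoms, or the energy at the end of the step?

Start with the barrier. Unless something else is named, an energy here is an electronic energy at ωB97M-V/def2-TZVP on geometries from B3LYP-D3(BJ)/def2-SVP in the gas phase, and a barrier is counted from the reactant at its lowest located minimum. In the calculation, from the 3-methoxyphenyl member to the methyl member the barrier in electronic energy above the reactant at its lowest located minimum at ωB97M-V/def2-TZVP//B3LYP-D3(BJ)/def2-SVP in the gas phase goes up by 1.2 kcal/mol, from 34.9 kcal/mol to 36.1 kcal/mol.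

Next, the two transition states, one member at a time. The charges are IAO charges and the bond orders are of Wiberg's kind, in the IAO basis, at B3LYP-D3(BJ)/def2-SVP. The bond to inspect is the one on the changed atom, C5-S3, with C2-O4 beside it. C2-O4 is further along than C5-S3 at the transition state of the 3-methoxyphenyl member. Turning to the methyl member, at the transition state of the methyl member, C5-S3 is less advanced than C2-O4.

Where does each one sit on the path? The transition state is central in both members.

What of the overall progress, the charges and the evenness of the bond changes? The two members are about the same in the mean share of their change in bond order that the two forming and breaking bonds have made, the charge on C5, the charge on C2, the charge on O4, the charge on S3 and the synchronicity, all at the transition state.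

Then the end of the step, where the chain sits on S3 in both products. Here the reaction energy in electronic energy between the reactant and the product, each at its lowest located minimum at ωB97M-V/def2-TZVP//B3LYP-D3(BJ)/def2-SVP in the gas phase for the 3-methoxyphenyl member, -12.6 kcal/mol, and that for the methyl member, -12.7 kcal/mol, are about the same.

Finally, from the geometry calculation itself, the barrier in electronic energy above the reactant at its lowest located minimum at B3LYP-D3(BJ)/def2-SVP in the gas phase for the methyl member, 35.6 kcal/mol, is higher than that for the 3-methoxyphenyl member, 33.6 kcal/mol.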